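A: Start with what sits on the ring in `COC(=O)O[C:8]1=[CH:5][C@H:3](c2ccccc2)[O:4][C:9](=O)[CH2:1]1>>COC(=O)O[C:8](/[CH:5]=[CH:3]\c1ccccc1)=[CH2:1].O=[C:9]=[O:4]`. C3 carries the phenyl group and one hydrogen, and it is bonded to the ring oxygen O4. C9 is the carbonyl carbon of the ring ester, joined to O4 on one side and to the methylene carbon C1 on the other. C8 carries the oxygen of the methyl carbonate group and is double-bonded to C5, and C5 bears one hydrogen and links to C3.

B: So the ring has six atoms, one of them oxygen. What leaves?

A: C9 with both its oxygens, as carbon dioxide. For that, C1-C9 breaks and C3-O4 breaks: two bonds, each joining the departing unit to the carbon framework.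

B: And the four carbons left behind?

A: They remain a chain, running from C1 through C8 and C5 to C3. C1-C8 rises to a double bond, C5-C3 rises to a double bond, and C8-C5 drops to a single bond. The chain is now a diene.

B: And the departing unit?

A: O4-C9 rises to a double bond, so C9 ends with two double bonds to oxygen.

B: Where do the substituents end up?

A: The methyl carbonate group stays on C8, now an inner carbon of the diene, and the phenyl group stays on C3, now a terminal carbon, with C1 as the methylene end. As drawn, C5-C3 in the product is cis, with C8 and the phenyl group on the same side. C3 is a stereocentre in the ring and is none in the diene.

B: Then the bonds that change touch every ring atom, and the methyl carbonate group keeps all of its own.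

A: Energies are electronic, at B3LYP-D3(BJ)/def2-SVP; the barrier is counted from the minimum at the reactant end of the path; each number in a solvent rests on single points at the gas-phase geometries and is set against the gas phase; 0.5 kcal/mol or less counts as about the same. For the opening of this ring, the calculation finds a barrier of 36.5 kcal/mol in the gas phase.

B: The conductor-like model lowers the barrier by 2.9 kcal/mol in acetonitrile and lowers it by 1.5 kcal/mol in toluene.

A: SMD lowers the barrier by 2.1 kcal/mol in acetonitrile and lowers it by 1.0 kcal/mol in toluene.

B: For acetonitrile SMD leaves the barrier 0.8 kcal/mol above the conductor-like model's, the larger of the two gaps between the models.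

A: By charge is meant the IAO charge. The labelled atoms are the ring atoms as drawn, C1, C3, O4, C5, C8 and C9, and at them C1-C9 and C3-O4 break, C1-C8, C5-C3 and O4-C9 rise to double bonds, and C8-C5 drops to a single bond.

B: At the transition state the labelled atoms bear 0.22 e more charge, signs aside, than at the reactant end of the path.

A: In every 100 steps computed alike whose labelled atoms bear over 0.10 e more charge, signs aside, at the transition state, acetonitrile in the conductor-like model lowers the barrier in 62, raises it in 17 and leaves it about the same in 21: this step belongs to the 62 with the lower barrier; in SMD acetonitrile lowers this step's barrier. B3LYP-D3(BJ)/def2-SVP puts this step's gas-phase barrier too low: on the same geometries ωB97M-V/def2-TZVP gives 43.9 kcal/mol.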